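`c1coc(/[CH:8]=[CH:9]\[CH2:4][N:5]=[N+:1]=[N-:2])c1>>c1coc([C@@H:8]([N:2]=[N+:1]=[N-:5])[CH:9]=[CH2:4])c1`

`CC(C)(C)/[CH:8]=[CH:9]\[CH2:4][N:5]=[N+:1]=[N-:2]>>CC(C)(C)[C@H:8]([CH:9]=[CH2:4])[N:2]=[N+:1]=[N-:5]`

The two reactions shown share their class: either one, taken from left to right as drawn, is a [3,3]-sigmatropic shift of an allylic azide (Winstein rearrangement).

The 2-furyl member and the tert-butyl member share one reacting frame: three carbons, C4, C9 and C8, and the three azide nitrogens, N5, N1 and N2. On the left-hand side of each reaction, the azide is bonded through N5 to the methylene carbon C4, N2 is its terminal nitrogen, and C9 and C8 are the two carbons of a double bond. On the right-hand side, the azide is bonded through N2 to C8, N5 is its terminal nitrogen, and C4 and C9 make up a vinyl group. N2-C8 forms and N5-C4 breaks. C9-C8 drops to a single bond, and C4-C9 rises to a double bond.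

One group separates the two members. The 2-furyl group is a five-membered ring of four carbons and one oxygen, attached through the ring carbon next to the oxygen. The tert-butyl group is a single carbon bearing three methyl groups. In each member this group sits directly on C8, an atom whose bonds change, on both sides of the reaction. On the left-hand side C8 is an alkene carbon; on the right-hand side it is the carbon bearing the azide. C9 is the neighbour of C8, and C4 lies two bonds from C8.

A difference of 1.0 kcal/mol or less is too close to call; above that, the lower reaction energy is the more negative or less positive one; the same structures, those optimised in the gas phase, are used in both media; one definition serves both members: right-hand side less left-hand side, taken between the reactant and the product, each at its lowest located minimum; neither the kind of energy nor the level changes: each number is an electronic reaction energy at B3LYP-D3(BJ)/def2-SVP.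

In the gas phase the 2-furyl member shows a reaction energy of 7.5 kcal/mol, the tert-butyl member one of -3.2 kcal/mol, so that the tert-butyl member lies 10.7 kcal/mol lower.

The 2-furyl member's reaction energy in a conductor-like polarizable continuum model of toluene amounts to 7.5 kcal/mol, the tert-butyl member's to -3.0 kcal/mol; the two differ by 10.5 kcal/mol, with the tert-butyl member the lower.

The difference, the tert-butyl member's reaction energy less the 2-furyl member's, is what a formal exchange would cost or give: the tert-butyl member's reaction forwards together with the 2-furyl member's backwards.

On going from the gas phase to the conductor-like model of toluene the reaction energy of the 2-furyl member shifts by 0.0 kcal/mol, the one of the tert-butyl member by +0.2 kcal/mol: the difference goes from -10.7 kcal/mol to -10.5 kcal/mol, a change of 0.2 kcal/mol.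

Within the class (71 counted pairs from 50 reactions), a pair's difference changes by a median of 0.4 kcal/mol, against 0.4 kcal/mol for a reaction energy alone, both as sizes; in eight pairs out of ten the change is 0.8 kcal/mol or less; a lower member is named in the gas phase in 51 pairs; in the conductor-like model of toluene that member stays lower in 49, gives way in none, and the call is too close in 2; that count includes this pair.

For a pair of the class that was not counted, take the difference as it stands in the gas phase and use that value in the conductor-like model of toluene: eight pairs out of ten stay within 0.8 kcal/mol; the ranking is kept in 49 of 51 ranked pairs; in this class one reaction energy alone shifts no more than a difference changes: 0.4 kcal/mol against 0.4 kcal/mol in the median; the counts compare one setting with the other and give no verdict on the continuum model.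

Held against that rule, this pair's difference changes by 0.2 kcal/mol, within the rule's 0.8 kcal/mol; and the tert-butyl member keeps the lower reaction energy from the gas phase to the conductor-like model of toluene.

How often such an estimate holds was counted on some computed cases of the class; for further cases it may hold less often.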